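Let's start with the bonds, and for that you need the drawing in front of you: `C[C:4](=[CH2:3])[C:7](C1OCCO1)=[N+:8]=[N-:1]>>C[C:4]1=[C:7](C2OCCO2)[N:8]=[N:1][CH2:3]1`. Which bond has to be made? Walk along the chain from N1 through N8, C7 and C4 to C3: that is five atoms, and its two ends meet, so C3-N1 is the new bond. Which bond has to be broken? None, as drawn. C3-C4 and C7-N8 drop to single bonds, and C4-C7 rises to a double bond. What about the charges? In the reactant, N8 carries the formal positive charge and N1 the formal negative one; in the product, both are neutral. The methyl group stays on C4 and the dioxolane ring stays on C7. The product has a new five-membered ring made of C3, C4, C7, N8 and N1.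

The step drawn here, read from left to right, is a 1,5-electrocyclisation of a vinyldiazo compound to a 3H-pyrazole.

Now you need a saddle point between these two structures. The saddle point and the minima on both sides were optimised at B3LYP-D3(BJ)/def2-SVP, and every other level here is a single point on those geometries. That leaves three open questions for you. How high is the barrier? How far does it differ from level to level? Where does the product lie relative to the reactant?

Let's fix the convention: the level is B3LYP-D3(BJ)/def2-SVP in the gas phase, the energies are given in electronic energy and a barrier is counted from the reactant at its lowest located minimum, unless something else is named.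

Take the shifts before the barriers, one at a time. From B3LYP-D3(BJ)/def2-SVP to M06-2X/6-311+G(d,p)//B3LYP-D3(BJ)/def2-SVP the barrier, counted from the reactant at its lowest located minimum, rises by 3.7 kcal/mol; both barriers are in electronic energy in the gas phase.

Now the second shift. From B3LYP-D3(BJ)/def2-SVP to ωB97X-D/def2-TZVP//B3LYP-D3(BJ)/def2-SVP the barrier, counted from the reactant at its lowest located minimum, rises by 1.8 kcal/mol; both barriers are in electronic energy in the gas phase.

And the barriers themselves? Level after level on the same structures (the saddle point and the minima on both sides, from B3LYP-D3(BJ)/def2-SVP), the barrier in electronic energy above the reactant at its lowest located minimum in the gas phase reads 25.4 kcal/mol at B3LYP-D3(BJ)/def2-SVP, 29.1 kcal/mol at M06-2X/6-311+G(d,p) and 27.2 kcal/mol at ωB97X-D/def2-TZVP.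

Now turn to the two ends of the step, reactant against product, using the same three levels in the same order. The calculation starts with a reaction energy of -7.6 kcal/mol in electronic energy between the reactant and the product, each at its lowest located minimum at B3LYP-D3(BJ)/def2-SVP in the gas phase. Next comes a reaction energy of -11.9 kcal/mol in electronic energy between the reactant and the product, each at its lowest located minimum at M06-2X/6-311+G(d,p)//B3LYP-D3(BJ)/def2-SVP in the gas phase. The third entry is a reaction energy of -13.0 kcal/mol in electronic energy between the reactant and the product, each at its lowest located minimum at ωB97X-D/def2-TZVP//B3LYP-D3(BJ)/def2-SVP in the gas phase.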